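Take the starting molecule and read it as drawn: `OC[C:3]([O:2][CH2:8][CH:5]=[CH2:9])=[CH2:6]`. What sits on the reacting atoms? C3 carries a hydroxymethyl group. C3 is also bonded to O2 and doubly bonded to the methylene end C6. O2 carries an allyl group, joined through the methylene carbon C8. C8 is bonded to C5, and C5 is doubly bonded to the terminal methylene C9. Notice that C6, C8 and C9 are all unsubstituted methylene carbons: the hydroxymethyl group on C3 is the one substituent you find on the six atoms O2, C3, C6, C9, C5 and C8.

What has to change? Here is the whole reaction: `OC[C:3]([O:2][CH2:8][CH:5]=[CH2:9])=[CH2:6]>>OC[C:3](=[O:2])[CH2:6][CH2:9][CH:5]=[CH2:8]`. C6-C9 forms as a new bond, and O2-C8 breaks. C3-O2 rises to a double bond, and C8-C5 rises to a double bond. C6-C3 drops to a single bond, and C5-C9 drops to a single bond. The enol ether has become a ketone, `C=CCCC(=O)CO`.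

Where is the fork, then, if both paths change the very same bonds? It lies in the shape. The six reacting atoms form a ring at the transition state, and that ring is a chair on one path and a boat on the other. You start from the same reactant on both paths and you arrive at the same product.

What would you expect from the structures alone? A blind forecast exists for this pair. The forecaster reasoned that the chair would keep the two three-atom fragments staggered. The forecaster reasoned that the boat would bring them face to face. It argued that this would cost eclipsing along the ring. It expected a repulsion between the central atoms C3 and C5. The forecaster judged that no substituent here would force the boat. The forecaster expected that the chair path would have the lower barrier. A definite size for the gap was guessed as well.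

Now the energies: energies are given in electronic energy at ωB97M-V/def2-TZVP//B3LYP-D3(BJ)/def2-SVP in the gas phase, unless something else is named, and a barrier is counted from the reactant at its lowest located minimum. The blind forecast that the chair path would have the lower barrier holds: the barrier in electronic energy above the reactant at its lowest located minimum at ωB97M-V/def2-TZVP//B3LYP-D3(BJ)/def2-SVP in the gas phase on the chair path, 30.4 kcal/mol, is lower than that on the boat path, 34.6 kcal/mol. On the size of the gap, the blind forecast of 6.0 kcal/mol for the gap by which the chair path would lie below the other, both barriers taken in electronic energy above the reactant at its lowest located minimum at ωB97M-V/def2-TZVP//B3LYP-D3(BJ)/def2-SVP in the gas phase, came out 1.8 kcal/mol too large, which counts as a hit.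

Now walk each path to its transition state. The charges are IAO charges and the bond orders are of Wiberg's kind, in the IAO basis, at B3LYP-D3(BJ)/def2-SVP. How far have the two bonds of the ring come? Look at the chair. Its saddle point has C6-C9 at 2.42 Å and O2-C8 at 1.90 Å at the chair transition state, and O2-C8 is further along than C6-C9 at the chair transition state. The chair transition state is early. Then turn to the boat, with the same two distances in view. Its saddle point has C6-C9 at 2.47 Å and O2-C8 at 1.96 Å at the boat transition state, and O2-C8 is further along than C6-C9 at the boat transition state. The boat transition state is central.

Put the two saddle points next to each other and ask what differs. For the forming bond, C6-C9 at the boat transition state, 2.47 Å, is longer than that bond at the chair transition state, 2.42 Å. For the breaking bond, O2-C8 at the boat transition state, 1.96 Å, is longer than that bond at the chair transition state, 1.90 Å. What about the atoms themselves? The two paths are about the same in the charge on C6, the charge on O2, the charge on C8 and the charge on C9, all at the transition state.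

Take the barriers up again, now as a pair. The barrier in electronic energy above the reactant at its lowest located minimum at ωB97M-V/def2-TZVP//B3LYP-D3(BJ)/def2-SVP in the gas phase of the boat path lies 4.2 kcal/mol above that of the chair path. The chair path is favoured over the boat path, of the paths computed. And the far end of the two paths? With one product on both, the reaction energy in electronic energy between the separate, relaxed molecules of the two sides at ωB97M-V/def2-TZVP//B3LYP-D3(BJ)/def2-SVP in the gas phase on the chair path, -22.6 kcal/mol, and that on the boat path, -22.6 kcal/mol, are about the same. Look at the pair of barriers once more: the barrier in electronic energy above the reactant at its lowest located minimum at B3LYP-D3(BJ)/def2-SVP in the gas phase on the chair path, 24.0 kcal/mol, is lower than that on the boat path, 27.6 kcal/mol.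

Does the barrier go along with the O2-C8 distance at the transition state?

In this pair the lower barrier in electronic energy above the reactant at its lowest located minimum at ωB97M-V/def2-TZVP//B3LYP-D3(BJ)/def2-SVP in the gas phase goes with the shorter O2-C8 distance at the transition state.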